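Notes on `C[C@@H:6](C1OCCO1)[C:7](=O)[CH:1]=[N+:5]=[N-:4]>>C[C@@H:6](C1OCCO1)[CH:1]=[C:7]=O.[N:5]#[N:4]`. Start with what is drawn. C7 is a ketone carbonyl carbon, and its two carbon neighbours are C6 and C1. C6 and C1 are not bonded to each other in the reactant; C7 stands between them. C6 is a saturated CH carbon that bears a methyl group and a cyclic acetal, attached through the acetal carbon between the two ring oxygens. The acetal ring has five atoms, two of them oxygen. C1 is a CH carbon that bears the diazo group: N5 is joined to C1 and carries the formal plus charge, and N4 is the terminal nitrogen with the formal minus charge. The reactant is one neutral molecule, and two molecules come out of it.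

Now the changes. The C1-N5 bond breaks, N5-N4 rises to a triple bond, and N5 and N4 leave as dinitrogen. The C6-C7 bond breaks and C6 migrates to C1, where the C6-C1 bond forms. In the product C1 bears C6 and one hydrogen, and C7-C1 rises to a double bond. C7 now bears C1 and its oxygen, with a double bond to each: it is the central carbon of a ketene.

47 reactions that we have computed ourselves make up a card (the numbers of one class's reactions, counted together) of this reaction's class: each is, as drawn, a Wolff rearrangement; these reactions all start from a diazoketone whose carbonyl carbon is bound to a CH2 group or a saturated CH group. Measured from the minimum at the reactant end of the path, every barrier here is an electronic energy at ωB97M-V/def2-TZVP//B3LYP-D3(BJ)/def2-SVP in the gas phase. The card's barriers: median 33.9 kcal/mol; eight in ten from 32.7 kcal/mol to 37.0 kcal/mol. The card's test on itself: each member is left out in turn and given the median of the others; the mean absolute error is 1.4 kcal/mol, and 81% of the estimates lie within two kcal/mol. Without this reaction in the count the card's median, its estimate, is 33.9 kcal/mol. The calculation on this reaction itself puts the barrier at 32.5 kcal/mol. Among the card's barriers this one lies under the lower end of the span that holds eight of ten. By 1.4 kcal/mol the estimate is too high: a miss about as large as the card's mean error, 1.4 kcal/mol. At the saddle point, C6-C1: between 2.21 Å and 2.28 Å in eight of ten of the card's reactions, 2.24 Å by the card's estimate, 2.23 Å in the calculation; C6-C7: between 1.59 Å and 1.66 Å in eight of ten of the card's reactions, 1.61 Å by the card's estimate, 1.60 Å in the calculation; C1-N5: between 2.09 Å and 2.22 Å in eight of ten of the card's reactions, 2.15 Å by the card's estimate, 2.18 Å in the calculation.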